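`CC(C)(C)[C:7]1=[CH:10][CH:4]=[CH:3][CH2:5][S:8](=O)(=O)[CH2:6]1>>CC(C)(C)[C:7](/[CH:10]=[CH:4]\[CH:3]=[CH2:5])=[CH2:6].O=[S:8]=O`

`O=[S:8]1(=O)[CH2:5][CH:3]=[CH:4][CH:10]=[C:7](C(F)(F)F)[CH2:6]1>>O=[S:8]=O.FC(F)(F)[C:7](/[CH:10]=[CH:4]\[CH:3]=[CH2:5])=[CH2:6]`

Read from left to right, both reactions drawn here are of one class: each is a cheletropic loss of sulfur dioxide from a 2,7-dihydrothiepine 1,1-dioxide to a hexa-1,3,5-triene whose middle double bond is cis along the chain.

What stays the same in both: a seven-membered ring of six carbons and one sulfur, with two oxygens on the sulfur. Going round from S8: C5 is a methylene, then C3 and C4 share a double bond, C10 and C7 share another, and C6 is a methylene that closes back to S8. The tert-butyl member and the trifluoromethyl member change the same bonds. C5-S8 breaks and C6-S8 breaks, and no new connection between atoms forms. Along the carbon chain, C5-C3 rises to a double bond, C4-C10 rises to a double bond, C7-C6 rises to a double bond, C3-C4 drops to a single bond and C10-C7 drops to a single bond. The one group that is changed stands on C7: tert-butyl in the tert-butyl member, trifluoromethyl in the trifluoromethyl member. C7 keeps all its neighbours, two of its bonds change order, and it is bonded directly to C6, an atom that loses its bond to S8. Each reaction gives two products: sulfur dioxide, holding S8 and its two oxygens, and an open-chain triene running from C5 to C6, with the group on C7, next to the methylene end at C6.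

The energies in both media rest on the geometries optimised in the gas phase; electronic energy and the level B3LYP-D3(BJ)/def2-SVP apply to every barrier here; gaps of 1.0 kcal/mol or less are left uncalled; the zero of both barriers is the reactant at its lowest located minimum.

For the tert-butyl member the barrier in the gas phase is 20.2 kcal/mol, for the trifluoromethyl member it is 20.7 kcal/mol: the two lie 0.5 kcal/mol apart, too close to call.

The tert-butyl member's barrier stands at 21.3 kcal/mol and the trifluoromethyl member's at 22.5 kcal/mol in a conductor-like polarizable continuum model of acetonitrile: the tert-butyl member has the lower barrier, by 1.2 kcal/mol.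

Going from the gas phase to the conductor-like model of acetonitrile, the barrier of the tert-butyl member moves by +1.1 kcal/mol, that of the trifluoromethyl member by +1.8 kcal/mol; with its sign, as the trifluoromethyl member's barrier less the tert-butyl member's, the gap reads +0.5 kcal/mol and then +1.2 kcal/mol: a move of 0.7 kcal/mol.

With 128 pairs of 92 reactions of this class counted, 1.2 kcal/mol is the median size of a barrier's move and 0.3 kcal/mol that of a gap's; eight of ten gaps move by 0.6 kcal/mol or less; taken over the 67 pairs whose gap is called in the gas phase: the same order in the conductor-like model of acetonitrile in 61, the other order in none, too close to call in 6; the class's count takes in this pair too.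

As for a further pair of this class, the gap in the conductor-like model of acetonitrile is usually found within 0.6 kcal/mol of the gap in the gas phase; the barriers themselves move at least twice as far: 1.2 kcal/mol in the median against 0.3 kcal/mol; how true the continuum model is lies outside these numbers.

Worked on this pair: a move of 0.7 kcal/mol, beyond the allowance of 0.6 kcal/mol; and an order that cannot be called in the gas phase is called in the conductor-like model of acetonitrile: the lower barrier is the tert-butyl member's.

How often such an estimate holds was counted on some computed cases of the class; for further cases it may hold less often.

The gas-phase barriers are better taken from ωB97M-V/def2-TZVP, which on the same geometries gives 37.3 kcal/mol for the tert-butyl member and 37.5 kcal/mol for the trifluoromethyl member.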